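The ring in which the bonds change holds five atoms at the saddle point, and anyone planning this reaction can pick them out of the drawing: `[N-:2]=[N+:8]=[O:4].C/[CH:1]=[CH:9]\C1CCCC1>>C[C@@H:1]1[N:2]=[N:8][O:4][C@@H:9]1C1CCCC1`. They are N2, N8 and O4 of nitrous oxide, plus the two alkene carbons C1 and C9. C1 carries the methyl group and C9 carries the cyclopentyl group. As drawn, from left to right, this step is a 1,3-dipolar cycloaddition of nitrous oxide to an alkene.

Reading the drawing as a synthetic chemist, I see two new bonds: O4-C9 and N2-C1. C9-C1 drops to a single bond, and O4-N8 drops to a single bond. N2-N8 is drawn double on both sides of the arrow. The product `C[C@@H:1]1[N:2]=[N:8][O:4][C@@H:9]1C1CCCC1` closes a ring through C1, N2, N8, O4 and C9.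

The saddle point and the minima on both sides were optimised at B3LYP-D3(BJ)/def2-SVP, and every other level here is a single point on those geometries. How high is the barrier, and how far does the number differ from level to level? What does the reaction energy come to at each of them?

For the energies, what follows is electronic energy at B3LYP-D3(BJ)/def2-SVP in the gas phase, with each barrier counted from the separated molecules, wherever nothing else is named. The optimisation level itself gives a barrier that comes to 22.0 kcal/mol above the separated molecules, in electronic energy at B3LYP-D3(BJ)/def2-SVP in the gas phase. Next comes a barrier that comes to 24.7 kcal/mol above the separated molecules, in electronic energy at M06-2X/6-31G(d)//B3LYP-D3(BJ)/def2-SVP in the gas phase. Then comes a barrier that comes to 30.3 kcal/mol above the separated molecules, in electronic energy at M06-2X/def2-TZVP//B3LYP-D3(BJ)/def2-SVP in the gas phase. The remaining level gives a barrier that comes to 26.9 kcal/mol above the separated molecules, in electronic energy at ωB97X-D/6-311+G(d,p)//B3LYP-D3(BJ)/def2-SVP in the gas phase.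

Now the step from end to end, starting materials to ring. The optimisation level gives a -10.0 kcal/mol reaction energy between the separate, relaxed molecules of the two sides, in electronic energy at B3LYP-D3(BJ)/def2-SVP in the gas phase. Taken in the same order, the next level gives a -21.1 kcal/mol reaction energy between the separate, relaxed molecules of the two sides, in electronic energy at M06-2X/6-31G(d)//B3LYP-D3(BJ)/def2-SVP in the gas phase. Then comes a -12.9 kcal/mol reaction energy between the separate, relaxed molecules of the two sides, in electronic energy at M06-2X/def2-TZVP//B3LYP-D3(BJ)/def2-SVP in the gas phase. The remaining level gives a -13.3 kcal/mol reaction energy between the separate, relaxed molecules of the two sides, in electronic energy at ωB97X-D/6-311+G(d,p)//B3LYP-D3(BJ)/def2-SVP in the gas phase.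

One question remains: how large is each shift? First, going from B3LYP-D3(BJ)/def2-SVP to M06-2X/6-31G(d)//B3LYP-D3(BJ)/def2-SVP, in electronic energy in the gas phase, raises the barrier, counted from the separated molecules, by 2.7 kcal/mol. Next, going from B3LYP-D3(BJ)/def2-SVP to M06-2X/def2-TZVP//B3LYP-D3(BJ)/def2-SVP, in electronic energy in the gas phase, raises the barrier, counted from the separated molecules, by 8.3 kcal/mol. Finally, going from B3LYP-D3(BJ)/def2-SVP to ωB97X-D/6-311+G(d,p)//B3LYP-D3(BJ)/def2-SVP, in electronic energy in the gas phase, raises the barrier, counted from the separated molecules, by 4.9 kcal/mol.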